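Here is the problem as it is set. You are given the step `C=[CH:1][CH:6]=O.C[C:3](N)=[O:7]>>C=[CH:1][C@:3](C)(N)[O:7][CH:6]=O`, in which `C=[CH:1][CH:6]=O` and `C[C:3](N)=[O:7]` give the one product `C=[CH:1][C@:3](C)(N)[O:7][CH:6]=O`. How high is the barrier, and what are the lengths of C3-C1, O7-C6 and C6-C1 at the transition state? The convention for the answer is this: unless something else is named, an energy here is an electronic energy at B3LYP-D3/TZVP in the gas phase, and a barrier is counted from the separate reactants, each as the data set optimised it on its own. The RGD1 data set reports no path followed from this saddle point at a DFT level; it assigned the saddle point to this reaction with a trained classifier; the energies, at B3LYP-D3/TZVP, are the set's own, and the bond orders and charges are ours, at B3LYP-D3(BJ)/def2-SVP on the set's geometries.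

Now the solution, and you begin with the drawn structures. What is bonded to what? In the reactant `C=[CH:1][CH:6]=O`, C1 is a vinyl carbon and it carries the formyl carbon C6. In the reactant `C[C:3](N)=[O:7]`, C3 bears a methyl group, an amino group and the doubly bonded oxygen O7. In the product, C3 carries the vinyl group through C1, and O7 carries the formyl group through C6. So you can list the changes. C3-C1 forms. O7-C6 forms. C6-C1 breaks. C3-O7 drops to a single bond. Which atoms take part? C1, C3, O7 and C6, and they make a ring of four atoms at the transition state.

What would you say about the height of the barrier with the structures alone in hand? The forecaster reasoned that a four-centre exchange which breaks a carbon-carbon sigma bond should be costly. It thought that the nitrogen lone pair feeds into the amide carbonyl, so that C3 would be reluctant to accept the vinyl carbon. The forecaster pictured the formyl carbon as partly bound to both C1 and O7 within a square. It also expected only weak help from the vinyl group for whatever character develops at C1. The barrier should then stand above those of ordinary cycloadditions, in the forecaster's view.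

For this case the calculation gives a barrier in electronic energy at B3LYP-D3/TZVP in the gas phase (above the separate reactants, each as the data set optimised it on its own) that comes to 64.1 kcal/mol. On the barrier: the blind forecast of 62.0 kcal/mol for the barrier in electronic energy at B3LYP-D3/TZVP in the gas phase (above the separate reactants, each as the data set optimised it on its own) was 2.1 kcal/mol too low. What do the two sides have between them? The calculation gives a -2.0 kcal/mol reaction energy in electronic energy at B3LYP-D3/TZVP in the gas phase (between the molecules of the two sides, each as the data set optimised it on its own). For the way back it gives a reverse barrier in electronic energy at B3LYP-D3/TZVP in the gas phase (above the product as the data set optimised it on its own) that comes to 66.1 kcal/mol.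

Next, the geometry of the square. The forecaster expected C3-C1 to be long and only partly formed. It expected C6-C1 to be stretched, with the formyl carbon roughly equally placed between its old and new partners.

The saddle point of the calculation shows 2.07 Å for C3-C1 and 1.56 Å for O7-C6 and 1.89 Å for C6-C1 at the transition state. Against the guess of roughly equal placement, the formyl carbon lies nearer to O7 than to C1. On the new carbon-carbon bond: the forecast of 2.15 Å for C3-C1 was 0.08 Å too long, which counts as a hit. On the breaking carbon-carbon bond: the forecast of 2.05 Å for C6-C1 was 0.16 Å too long.

How far has each bond changed in that one picture? You need a definition before you ask: charges are IAO charges and bond orders are Wiberg bond orders in the IAO basis, at B3LYP-D3(BJ)/def2-SVP on the data set's geometries. On the two forming bonds: C3-C1 has made 37% of its change in bond order at the transition state, and O7-C6 has made 61% of its change in bond order. For the breaking bond, C6-C1 has made 54% of its change in bond order. Between the two new bonds, O7-C6 is further along than C3-C1 at the transition state. The amide carbon-oxygen bond shows a bond order of 1.10 for C3-O7 at the transition state. And where does the saddle point stand between the two sides? On average the three forming and breaking bonds have made 50% of their change in bond order on average, and the saddle point is central.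

Answer: a barrier of 64.1 kcal/mol in electronic energy at B3LYP-D3/TZVP in the gas phase (above the separate reactants, each as the data set optimised it on its own); C3-C1 at 2.07 Å and O7-C6 at 1.56 Å and C6-C1 at 1.89 Å at the transition state.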